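On seeing `c1c(ccc(N[c:5]2[cH:9][cH:6]ccn2)c1)C(Nc1scc(n1)-c1cccc(c1F)C(F)(F)F)=O.F[C:2](F)F>>FC(F)(c1c(F)c(-c2nc(sc2)NC(=O)c2ccc(cc2)N[C:5]2[C@@H:9]([CH:6]=CC=N2)[C:2](F)(F)F)ccc1)F`, the forecaster thought of a strongly electrophilic radical in search of an electron-rich ring carbon. The change drawn is an attack of a small carbon radical on a carbon of a six-membered aromatic ring. As drawn, C2 of the trifluoromethyl radical forms a new bond to C9. In the six-membered ring of the substrate, C9 stands between C5 and C6, and C5 carries the bridging amino nitrogen. In the product, C9 bears the trifluoromethyl group and a hydrogen, and C5-C9 and C9-C6 each drop to a single bond.

The forecaster reasoned that C9 would be among the most electron-rich ring positions because it stood ortho to the amino group. The forecaster argued that the amino nitrogen and the ring nitrogen should both help carry the spin developing at C5, but it was mistaken about the ring nitrogen, which stands meta to C9 and takes no share of that spin by resonance. It expected the pyramidal radical to come well prepared for bonding. The forecaster judged that the amide and the remote aryl thiazole would barely affect the step. The forecaster thought the strong new carbon-carbon bond should outweigh what the ring gives up. The addition should be clearly exothermic, and the forecaster concluded that the transition state should be early. It expected little distortion of the ring and some help from partial charge transfer to the radical. The forecaster reasoned that the free energy barrier should come mainly from the entropy lost when two molecules combine. New low-frequency modes should offset part of that cost. The forecaster pictured the forming C9-C2 bond as long at the saddle point, longer than the final bond.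

Turning to the energy of this step, barriers start from the separated molecules, as gas-phase free energy (298 K and 1 atm, low modes treated after Grimme). Energies and coordinates were taken from the neural network potential OrbMol v2.

The addition of the radical to the ring has a barrier of 13.6 kcal/mol. On that height, the blind guess of 11.0 kcal/mol for the barrier turned out 2.6 kcal/mol too low. The step as a whole comes to a reaction energy of -13.6 kcal/mol between the isolated, relaxed molecules of the two sides. The path was traced from a single initial conformer.

Now the geometry, beginning with the ring. The two ring bonds at C9 show C5-C9 measuring 1.40 Å at the start of the path and C9-C6 at 1.37 Å at the reactant end. The same pair shows C5-C9 of length 1.43 Å in the transition state and C9-C6 at 1.39 Å at the transition state. Next come C5-C9 at 1.52 Å at the product end, C9-C6 at 1.50 Å at the product end of the path and C9-C2 at 1.54 Å at the product end of the path. For the new bond at the heart of the step, the calculation gives C9-C2 measuring 2.27 Å in the transition state. The guess of 2.40 Å for C9-C2 was 0.13 Å too long. The potential approximates ωB97M-V in def2-TZVPD. A correction fitted to DFT on like steps raised the energy of the separated reactants by four tenths of a kcal/mol.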